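`O=c1o[cH:6][cH:7][c:8](C(F)(F)F)[cH:5]1.FC(F)(F)[C:4]#[CH:2]>>O=C1O[C@H:6]2[CH:7]=[C:8](C(F)(F)F)[C@@H:5]1[C:4](C(F)(F)F)=[CH:2]2`

`O=c1o[cH:6][cH:7][c:8](C(F)(F)F)[cH:5]1.CS[C:4]#[CH:2]>>CS[C:4]1=[CH:2][C@H:6]2OC(=O)[C@@H:5]1[C:8](C(F)(F)F)=[CH:7]2`

Read from left to right, both reactions drawn here are of one class: each is a Diels-Alder reaction of a 2-pyrone with an alkyne.

The single change between the two reactions stands on C4 of the alkyne: the trifluoromethyl member bears a trifluoromethyl group there, and the methylthio member bears a methylthio group attached through sulfur. Both members share the same pyrone, a six-membered ring made up of the ring oxygen, the carbonyl carbon and the four carbons C5, C8, C7 and C6. C5 is bonded to the carbonyl carbon, and C6 to the ring oxygen. C8 carries a trifluoromethyl group of its own, present in both members. Each alkyne is terminal: C2 bears a hydrogen, and C4 bears the varied group. Two bonds form, C5-C4 and C6-C2, and no bond breaks as drawn. The varied group thus sits directly on a reacting atom, C4, which gains a bond to C5. Within the pyrone, C5-C8 drops to a single bond, C7-C6 drops to a single bond, and C8-C7 rises to a double bond. C4-C2, a triple bond in the alkyne, is a double bond in the product. Each product is a bridged bicycle with C5 and C6 as bridgeheads, linked by three two-atom bridges: the carbonyl carbon with the ring oxygen, the double bond C8-C7, and the double bond C4-C2.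

No structure is optimised anew for either level: the geometries are those of B3LYP-D3(BJ)/def2-SVP; a gap is called only where it is larger than 1.0 kcal/mol; all barriers here are electronic energies in the gas phase; the zero of both barriers is the separated molecules.

The trifluoromethyl member's barrier stands at 15.2 kcal/mol and the methylthio member's at 15.4 kcal/mol at B3LYP-D3(BJ)/def2-SVP: the two lie 0.2 kcal/mol apart, too close to call.

At B3LYP-D3(BJ)/def2-TZVP, the trifluoromethyl member has a barrier of 19.9 kcal/mol and the methylthio member one of 18.3 kcal/mol, a gap of 1.6 kcal/mol with the methylthio member as the lower.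

Set against B3LYP-D3(BJ)/def2-SVP, B3LYP-D3(BJ)/def2-TZVP moves the trifluoromethyl member's barrier by +4.7 kcal/mol and the methylthio member's by +2.9 kcal/mol; the methylthio member's barrier less the trifluoromethyl member's makes a gap of +0.2 kcal/mol before the change and of -1.6 kcal/mol after, a move of 1.8 kcal/mol.

Among 533 counted pairs that 315 reactions of the class form, by size, the median move is 3.7 kcal/mol for a barrier and 0.5 kcal/mol for a gap, and eight gaps of ten move by 1.0 kcal/mol or less; of the 344 pairs whose gap is called at B3LYP-D3(BJ)/def2-SVP, the order at B3LYP-D3(BJ)/def2-TZVP is the same in 296, the reverse in none and too close to call in 48; the count takes in this pair too.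

Should a further pair of this class come up, the gap at B3LYP-D3(BJ)/def2-TZVP is estimated as the gap at B3LYP-D3(BJ)/def2-SVP, plus or minus 1.0 kcal/mol in eight cases of ten; a barrier by itself moves by 3.7 kcal/mol in the median, at least twice as far as a gap (0.5 kcal/mol); these numbers leave aside how near either level comes to the truth.

The gap of this pair moves by 1.8 kcal/mol, which lies beyond the 1.0 kcal/mol that covers eight cases of ten; too close to call at B3LYP-D3(BJ)/def2-SVP, the pair's order is called at B3LYP-D3(BJ)/def2-TZVP: the methylthio member has the lower barrier.

How often such an estimate holds was counted on some computed cases of the class; for further cases it may hold less often.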